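How far apart do two kinds of calculation put the barrier of `C=[C:8]1[C-:5]=[C:9](C)[NH2+:4]1>>C=[C:8]=[C:5]=[C:9](C)[NH2:4]`, and what allowance does a next step of its kind need?

Sorted by what happens to the bonds, this step stands with steps that start from one molecule, from a public data set, recomputed alike, in which likewise a carbon-nitrogen bond breaks and a carbon-carbon single bond becomes a double bond. In the steps of one class the same bonds change and the same ones share an atom; the members have at most 10 non-hydrogen atoms.

The bond to break is N4-C8, and C5-C8 rises to a double bond. No new bond joins two atoms that were apart. The reactant is a four-membered ring made of N4, C8, C5 and C9. N4 carries the positive charge and two hydrogens, and it is bonded to both C8 and C9. C5 carries the negative charge and no hydrogen. The ring holds one double bond, which joins the negatively charged carbon to the carbon bearing the methyl group, C9. C8 bears a methylene group outside the ring, attached by a double bond. The product is an open chain of four carbons with three consecutive double bonds, running from the methylene end through C8 and C5 to C9. N4 is now a neutral amino group attached to C9 alone, and the drawn product carries no formal charges.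

Geometries from B3LYP-D3(BJ)/def2-SVP; on them electronic energies in the gas phase, barriers from the minimum at the reactant end of the path. The barrier of this step: 6.1 kcal/mol at M06-2X/def2-TZVP; 5.6 kcal/mol at ωB97M-V/def2-TZVP; the move, -0.5 kcal/mol. Over 87 steps of the class, computed alike, that change has a median of -0.9 kcal/mol; its middle eight tenths run from -1.5 kcal/mol to -0.3 kcal/mol: this step lies inside that span. Take the barrier at M06-2X/def2-TZVP of a next step computed alike and add the median of its class; the barrier at ωB97M-V/def2-TZVP should lie within 0.6 kcal/mol of that: eight of ten or more of the counted steps lay inside. Taken as it is, this step's barrier at M06-2X/def2-TZVP misses the one at ωB97M-V/def2-TZVP by 0.5 kcal/mol; with the median added the sum reads 5.2 kcal/mol and misses by 0.4 kcal/mol: within the allowance. This step is itself among the 87 steps counted.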